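`C[N:4]1[C:8](=[O:9])[C:5](=O)[C:7](C2CC2)=[C:2]1C(F)(F)F`

The reactant is a five-membered ring with two adjacent carbonyl groups. A methyl group sits on N4, and C8, which carries O9, stands between N4 and the ketone carbon C5. C7, next to C5, bears a cyclopropyl group. C2, next to N4, bears a trifluoromethyl group, and a double bond is drawn between C7 and C2. The reaction as drawn is `C[N:4]1[C:8](=[O:9])[C:5](=O)[C:7](C2CC2)=[C:2]1C(F)(F)F>>C/[N:4]=[C:2](\C(F)(F)F)[C:7](C1CC1)=[C:5]=O.[C-:8]#[O+:9]`. The step drawn here, read from left to right, is a loss of carbon monoxide from a pyrrole-2,3-dione to an imidoylketene. Two bonds break, N4-C8 and C8-C5, and C8 departs with O9 as carbon monoxide. In the open chain, N4-C2 rises to a double bond, C7-C2 drops to a single bond and C5-C7 rises to a double bond.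

The forecaster reasoned that both bonds to C8 would break in one motion as that carbon rotated out of the ring plane. The forecaster argued that the amide bond to N4 would have to give up its partial double-bond character, and that this would keep the barrier up. The cyclopropyl group on C7 should ease the transition state somewhat, and the trifluoromethyl group on C2 should do little for the developing imine. The forecaster reasoned that the triple bond of carbon monoxide should be the main compensation for the amide bond and the carbon-carbon bond given up. It judged that the reaction would be uphill in electronic energy.

What follows is electronic energy at ωB97M-V/def2-TZVP on geometries from B3LYP-D3(BJ)/def2-SVP in the gas phase, with each barrier counted from the reactant at its lowest located minimum, wherever nothing else is named. The calculation finds a barrier of 47.8 kcal/mol in electronic energy above the reactant at its lowest located minimum at ωB97M-V/def2-TZVP//B3LYP-D3(BJ)/def2-SVP in the gas phase. The blind forecast of 34.0 kcal/mol for the barrier in electronic energy above the reactant at its lowest located minimum at ωB97M-V/def2-TZVP//B3LYP-D3(BJ)/def2-SVP in the gas phase proved 13.8 kcal/mol too low.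

The same saddle point carries other numbers once vibrations enter. Zero-point energy leaves a barrier of 44.2 kcal/mol in electronic energy with zero-point energy above the reactant at its lowest located minimum at ωB97M-V/def2-TZVP//B3LYP-D3(BJ)/def2-SVP in the gas phase. Enthalpy comes next, with a barrier of 44.9 kcal/mol in enthalpy above the reactant at its lowest located minimum at ωB97M-V/def2-TZVP//B3LYP-D3(BJ)/def2-SVP in the gas phase. The step to free energy brings a barrier of 42.4 kcal/mol in free energy (harmonic, 1 atm) above the reactant at its lowest located minimum at ωB97M-V/def2-TZVP//B3LYP-D3(BJ)/def2-SVP in the gas phase. On the other standard state, the entry is a barrier of 42.4 kcal/mol in free energy (harmonic, 1 M) above the reactant at its lowest located minimum at ωB97M-V/def2-TZVP//B3LYP-D3(BJ)/def2-SVP in the gas phase. The treatment of low modes after Grimme gives each vibration an entropy between that of a harmonic oscillator and that of a free rotor, the softer vibration lying closer to the rotor, while zero-point energy and enthalpy stay harmonic. With that treatment, the saddle point stands at a barrier of 43.1 kcal/mol in free energy (low modes after Grimme, 1 atm) above the reactant at its lowest located minimum at ωB97M-V/def2-TZVP//B3LYP-D3(BJ)/def2-SVP in the gas phase. The other standard state gives a barrier of 43.1 kcal/mol in free energy (low modes after Grimme, 1 M) above the reactant at its lowest located minimum at ωB97M-V/def2-TZVP//B3LYP-D3(BJ)/def2-SVP in the gas phase.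

The count also needs a starting point. The minimum at the reactant end of the path is a starting point of its own, and from there the calculation has a barrier of 47.8 kcal/mol in electronic energy above the minimum at the reactant end of the path at ωB97M-V/def2-TZVP//B3LYP-D3(BJ)/def2-SVP in the gas phase.

The step leads to the imidoylketene and carbon monoxide. The path shows a reaction energy of 30.9 kcal/mol in electronic energy between the minima at the two ends of the path at ωB97M-V/def2-TZVP//B3LYP-D3(BJ)/def2-SVP in the gas phase. The same two minima show a reaction energy of 40.7 kcal/mol in electronic energy between the minima at the two ends of the path at B3LYP-D3(BJ)/def2-SVP in the gas phase. The relaxed products show a reaction energy of 30.2 kcal/mol in electronic energy between the separate, relaxed molecules of the two sides at ωB97M-V/def2-TZVP//B3LYP-D3(BJ)/def2-SVP in the gas phase. The blind forecast of 8.0 kcal/mol for the reaction energy in electronic energy between the separate, relaxed molecules of the two sides at ωB97M-V/def2-TZVP//B3LYP-D3(BJ)/def2-SVP in the gas phase proved 22.2 kcal/mol too low.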